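One partner is `O=C1CC[N+:5](=[CH2:9])[N-:4]1`, with a five-membered ring holding two adjacent nitrogens. N5 carries the positive charge and is joined by a double bond to a methylene outside the ring, C9. N4 carries the negative charge and sits between N5 and the ring carbonyl carbon. Two ring methylene groups lead from that carbonyl carbon back to N5.

The other partner is `COC(=O)C[C:8]#[CH:1]`. Its triple bond joins C1, which bears only a hydrogen, to C8, which bears a methylene group. That methylene carries the ester group, standing between it and the triple bond.

Which atoms can meet? The reacting ends of the first partner are C9 and N4, and those of the second are C1 and C8, so two pairings exist. In one, C9 bonds to C1 and N4 bonds to C8, as drawn in `O=C1CC[N+:5](=[CH2:9])[N-:4]1.COC(=O)C[C:8]#[CH:1]>>COC(=O)C[C:8]1=[CH:1][CH2:9][N:5]2CCC(=O)[N:4]21`. This path goes by the name substituted carbon at nitrogen, and its product is `COC(=O)C[C:8]1=[CH:1][CH2:9][N:5]2CCC(=O)[N:4]12`. In the other, C9 bonds to C8 and N4 bonds to C1, as drawn in `O=C1CC[N+:5](=[CH2:9])[N-:4]1.COC(=O)C[C:8]#[CH:1]>>COC(=O)C[C:8]1=[CH:1][N:4]2C(=O)CC[N:5]2[CH2:9]1`. This path goes by the name substituted carbon at carbon, and its product is `COC(=O)C[C:8]1=[CH:1][N:4]2C(=O)CC[N:5]2[CH2:9]1`. On each path two bonds form, C9-N5 drops to a single bond and C1-C8 drops to a double bond.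

Which pairing would the structures alone point to? The forecaster assumed that the saturated substituent would leave the triple bond only weakly polarized. It judged that C9 would be the electrophilic end of the first partner and N4 the nucleophilic end. It reasoned that the terminal C1 should be the more reactive position and should go to N4. It reasoned that C8 would then pair with the open methylene carbon C9. The forecaster argued that the opposite pairing would push the substituent on C8 against N4 and its ring neighbours. It thought that this pairing would also be a poorer electronic match. The forecaster expected that the two transition states would lie fairly close, because the ester group should stabilize neither path much. The forecaster expected that the substituted carbon at carbon path would have the lower barrier, and it guessed a figure for the gap.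

Now the barriers, where energies are given in electronic energy at ωB97M-V/def2-TZVP//B3LYP-D3(BJ)/def2-SVP in the gas phase and a barrier is counted from the separated molecules, unless something else is named. The blind forecast that the substituted carbon at carbon path would have the lower barrier does not hold: the barrier in electronic energy above the separated molecules at ωB97M-V/def2-TZVP//B3LYP-D3(BJ)/def2-SVP in the gas phase on the substituted carbon at nitrogen path, 3.1 kcal/mol, is lower than that on the substituted carbon at carbon path, 7.4 kcal/mol.

As for the size of the gap, the blind forecast of 2.0 kcal/mol for the gap by which the substituted carbon at carbon path would lie below the other, both barriers taken in electronic energy above the separated molecules at ωB97M-V/def2-TZVP//B3LYP-D3(BJ)/def2-SVP in the gas phase, came out 6.3 kcal/mol too large.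

Next come the new bonds themselves, and bond orders are Wiberg bond orders in the IAO basis, at B3LYP-D3(BJ)/def2-SVP. Take the path that joins C9 to C1 and N4 to C8. The saddle point shows 2.11 Å for C9-C1 and 2.39 Å for N4-C8 at the transition state of the substituted carbon at nitrogen path. Measured by bond order, C9-C1 has covered 37% of the way to its product bond order, and N4-C8 has covered 20% of the way to its product bond order.

Now take the path that joins C9 to C8 and N4 to C1. Its saddle point shows 2.21 Å for C9-C8 and 2.21 Å for N4-C1 at the transition state of the substituted carbon at carbon path. In bond order, C9-C8 has covered 33% of the way to its product bond order, and N4-C1 has covered 26% of the way to its product bond order.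

Where do these two saddle points stand between reactants and products? The transition state is early in both paths.

Which path does the comparison single out? The substituted carbon at nitrogen path is favoured over the substituted carbon at carbon path, of the paths computed. Set side by side, the barrier in electronic energy above the separated molecules at ωB97M-V/def2-TZVP//B3LYP-D3(BJ)/def2-SVP in the gas phase of the substituted carbon at carbon path lies 4.3 kcal/mol above that of the substituted carbon at nitrogen path.

The products come next. The reaction energy in electronic energy between the separate, relaxed molecules of the two sides at ωB97M-V/def2-TZVP//B3LYP-D3(BJ)/def2-SVP in the gas phase on the substituted carbon at carbon path, -60.6 kcal/mol, is higher than that on the substituted carbon at nitrogen path, -62.9 kcal/mol. The method that built the geometries offers a second view of the two barriers, where the barrier in electronic energy above the separated molecules at B3LYP-D3(BJ)/def2-SVP in the gas phase on the substituted carbon at carbon path, 2.7 kcal/mol, is higher than that on the substituted carbon at nitrogen path, -2.6 kcal/mol.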